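`[CH2:8]=[O+:6][O-:3].CCO[C:4](C)=[CH2:1]`

Start with the alkene. C4 carries an ethoxy group, attached through its oxygen, and a methyl group, and it is double-bonded to C1. C1 is a bare methylene end with two hydrogens and nothing else on it. The other partner is a chain of three atoms. C8 is a methylene end as well, with two hydrogens, and it is double-bonded to O6. O6 is the middle atom and carries the formal plus charge, and O3 at the open end of the chain carries the formal minus charge. So both substituents on the alkene stand on one carbon, C4, while C1 and C8 hold only hydrogens.

The reaction as drawn is `[CH2:8]=[O+:6][O-:3].CCO[C:4](C)=[CH2:1]>>CCO[C@@:4]1(C)[CH2:8][O:6][O:3][CH2:1]1`. As drawn, from left to right, this step is a 1,3-dipolar cycloaddition of a carbonyl oxide to an alkene.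

Reading the two sides against each other, two bonds form: C8 joins C4, and O3 joins C1. In the drawing, C8-O6 drops to a single bond and C4-C1 drops to a single bond. O6 and O3 stay joined to each other, and on the right-hand side neither oxygen carries a formal charge. Every atom on the left stands on the right. The right-hand side is a five-membered ring with two oxygens side by side. In that ring C4 keeps its ethoxy and methyl groups and has C8 and C1 as its ring neighbours. The transition state in the calculation has the endo shape, with the methyl group as the reference group.

What follows is electronic energy at B3LYP-D3(BJ)/def2-SVP in the gas phase wherever nothing else is named, with each barrier counted from the complex of the two partners. The bond orders are of Wiberg's kind, in the IAO basis and the charges are IAO charges.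

Where does the transition state lie? The transition state comes at 38% of the stretch of the path in which the bonds change. At that spot the bonds to look at are C8-C4 and O3-C1: at 38% of the stretch of the path in which the bonds change the electronic energy at B3LYP-D3(BJ)/def2-SVP in the gas phase is 9.2 kcal/mol above the complex of the two partners, with C8-C4 at 2.30 Å (bond order 0.27), O3-C1 at 2.27 Å (0.26).

How high is that climb? The climb comes out as a barrier in electronic energy above the complex of the two partners at B3LYP-D3(BJ)/def2-SVP in the gas phase that comes to 9.2 kcal/mol. Beside it stands a barrier in electronic energy above the complex of the two partners at ωB97M-V/def2-TZVP//B3LYP-D3(BJ)/def2-SVP in the gas phase that comes to 11.0 kcal/mol.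

How far have the two new bonds come by then, judged by bond order? The two forming bonds have made 27% of their change in bond order at the transition state, on average: by that measure (under 40% early, over 60% late) it is early; where it lies on the way, in per cent of the stretch, is another measure. Along the path the bonds change in one stage.

Then the atoms to look at are again C8, C4, O3 and C1: at 76% of the stretch of the path in which the bonds change the electronic energy at B3LYP-D3(BJ)/def2-SVP in the gas phase is 12.0 kcal/mol below the complex of the two partners, with C8-C4 at 1.85 Å (bond order 0.76), O3-C1 at 1.86 Å (0.75). The point at 76% of that stretch is not the path's end: its energy stands 38.9 kcal/mol above the minimum at the product end of the path. The step comes with a reaction energy of -50.9 kcal/mol in electronic energy between the minima at the two ends of the path at B3LYP-D3(BJ)/def2-SVP in the gas phase.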